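`CC(C)[C-:1]([N+:7]#[C:4]C)[CH:2]=[C:8](C)[CH3:9]`

Bonds to make and break: H9-C4 forms and H9-C9 breaks in the step `CC(C)[C-:1]([N+:7]#[C:4]C)[CH:2]=[C:8](C)[CH3:9]>>CC(C)[C:1](/[N:7]=[CH:4]/C)=[CH:2]/[C:8](C)=[CH2:9]`. As drawn, from left to right, this step is a [1,6] shift of hydrogen from a methyl group, cis to the dipole on the far carbon of the vinyl group, to the nitrile carbon of a C-vinyl nitrile ylide, giving a 2-azatriene.

On the left sits the nitrile ylide. C1 carries the formal negative charge and N7 the formal positive charge, with N7 triple-bonded to C4. C1 bears an isopropyl group, N7 and the vinyl carbon C2. C4 carries a methyl group and has no hydrogen. C2 bears one hydrogen and is double-bonded to C8. C8 carries two methyl groups, and C9 is the carbon of the one that holds H9.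

On the right sits a neutral azatriene with no formal charges. H9 has passed from C9 to C4, which now bears that hydrogen and its methyl group, and N7 and C4 share a double bond. C9 is a terminal methylene carbon: C9-C8 rises to a double bond. C8-C2 drops to a single bond. C2-C1 rises to a double bond. Read from the methylene end, the chain of the product runs C9, C8, C2, C1, N7, C4, with double and single bonds alternating.

Each reaction energy is taken between the reactant and the product, each at its lowest located minimum; the two levels differ in how the energy is computed, not in the structures: the geometries are those of B3LYP-D3(BJ)/def2-SVP; electronic energies in the gas phase are used throughout. The reaction energy of this step is -21.4 kcal/mol at B3LYP-D3(BJ)/def2-SVP, -25.9 kcal/mol at ωB97M-V/def2-TZVP, a shift of -4.5 kcal/mol. Within the class, over 166 counted steps, the shift has a median of -4.0 kcal/mol, eight of ten from -5.5 kcal/mol to -2.6 kcal/mol; this step, one of those counted, lies inside that span. As to a further step of the class, the reaction energy at ωB97M-V/def2-TZVP is estimated as the one at B3LYP-D3(BJ)/def2-SVP less 4.0 kcal/mol, allowing 1.5 kcal/mol, that span's farthest reach from its median; such a margin covers the move from one level to the other and says nothing of the error left at the second. For this step the rule yields -21.4 kcal/mol less 4.0 kcal/mol, that is -25.4 kcal/mol; the value computed at ωB97M-V/def2-TZVP is -25.9 kcal/mol; the two values lie 0.5 kcal/mol apart, inside the margin; the rule aside, 4.5 kcal/mol separates the value at B3LYP-D3(BJ)/def2-SVP from the value at ωB97M-V/def2-TZVP.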